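Notes to self on one step: `C/[N:5]=[CH:7]/C[NH:4][C:9]#N>>C[N:5]([C:9]#N)[C@H:7]1C[NH:4]1`.

First thought on seeing the structures: the forecaster pictured a four-center migration of the cyano group across a developing three-membered ring. Reading the drawing for my own use: in the reactant N4 carries the cyano carbon C9 and a methylene, and that methylene leads on to the imine carbon C7. C7 is double-bonded to N5, which bears the methyl group. In the product, N4, C7 and the methylene make a three-membered ring, and N5 carries C7, C9 and the methyl group. N4-C7 and N5-C9 are the new bonds, N4-C9 breaks, and C7-N5 drops to a single bond.

The forecaster reasoned that a shift of this kind would be costly because the migrating carbon would have to be bound to both nitrogens at once through poor overlap. It argued that a linear cyano carbon would struggle to take two partial bonds side by side. It thought the cyanide-like character of the migration would help somewhat, but it judged the shift would still be costly. The forecaster judged that trading the imine pi bond for a sigma bond in a three-membered ring would be uphill. It concluded that the transition state should be late and should resemble the product. By that point N4-C7 should be fairly well formed and N4-C9 should be heavily stretched, while N5-C9 would still be coming in.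

Now the calculation. What follows is electronic energy at M06-2X/def2-TZVP on geometries from B3LYP-D3(BJ)/def2-SVP in the gas phase wherever nothing else is named, with each barrier counted from the minimum at the reactant end of the path. Between the two ends of the path it puts a reaction energy of 13.2 kcal/mol in electronic energy between the minima at the two ends of the path at M06-2X/def2-TZVP//B3LYP-D3(BJ)/def2-SVP in the gas phase. For the climb itself, the calculation gives a 74.7 kcal/mol barrier in electronic energy above the minimum at the reactant end of the path at M06-2X/def2-TZVP//B3LYP-D3(BJ)/def2-SVP in the gas phase. The blind forecast of 40.0 kcal/mol for the barrier in electronic energy above the minimum at the reactant end of the path at M06-2X/def2-TZVP//B3LYP-D3(BJ)/def2-SVP in the gas phase came out 34.7 kcal/mol too low.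

On to the geometry. The reacting atoms N4, C7, N5 and C9 make a ring of four atoms at the transition state, and the optimised structure there has a single imaginary frequency of 766i cm-1. The path has a single stage. Start with the bond that breaks. The reactant end has N4-C9 measuring 1.34 Å at the reactant end of the path. At the transition state the structure has N4-C9 measuring 1.67 Å at the transition state. The forecast of 1.90 Å for N4-C9 came out 0.23 Å too long.

Then the ring closure. The product end has N4-C7 measuring 1.43 Å at the product end of the path. Back at the transition state the structure shows N4-C7 measuring 1.75 Å at the transition state. The forecast of 1.85 Å for N4-C7 came out 0.10 Å too long, which counts as a hit. Along the path N4-C7 and N4-C9 change together.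

That leaves the bond to the imine nitrogen. The product end has N5-C9 measuring 1.34 Å at the product end of the path. N5-C9 at the transition state, 1.49 Å, is shorter than N4-C9, 1.67 Å.

The motion at the saddle point is worth writing down too. N4-C7 makes up 49% of the stretching of the three forming and breaking bonds in the imaginary mode, N4-C9 makes up 41% of the stretching of the three forming and breaking bonds in the imaginary mode, and N5-C9 makes up 10% of the stretching of the three forming and breaking bonds in the imaginary mode.

Last question: how far has everything come? By bond order is meant the Wiberg bond order in the IAO basis, by charge the IAO charge, at B3LYP-D3(BJ)/def2-SVP. On that scale, N4-C7 stands at 59% of its change in bond order at the transition state, N5-C9 stands at 72% of its change in bond order, and N4-C9 stands at 49% of its change in bond order. The forecaster's guess that N5-C9 would lag behind N4-C7 does not hold: N5-C9 is further along. The old imine link stands at a bond order of 1.22 for C7-N5. The three forming and breaking bonds have made 60% of their change in bond order on average, and the calculation adds a synchronicity of 0.90 at the transition state. On the position along the path: the blind forecast that the transition state would be late does not hold: this is a central transition state.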